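What does the step `[CH:4]#[N+:6][S-:1].COC(=O)O[CH:3]=[C:7](C)C>>COC(=O)O[C@@H:3]1[CH:4]=[N:6][S:1][C:7]1(C)C` do to its reacting atoms, and what stands on each side of it? C3 carries one hydrogen and the oxygen of a methoxycarbonyloxy group, and its neighbour C7 carries two methyl groups; in the other molecule, C4 carries one hydrogen, and S1 is a terminal atom bound only to N6. As drawn, from left to right, this step is a 1,3-dipolar cycloaddition of a nitrile sulfide to an alkene. The left side consists of two separate molecules. The nitrile sulfide `[CH:4]#[N+:6][S-:1]` is an open chain of three heavy atoms, C4, N6 and S1, with a formal positive charge on N6 and a formal negative charge on S1. The alkene `COC(=O)O[CH:3]=[C:7](C)C` is a methyl carbonate whose C3-C7 double bond stands on the carbonate oxygen. The right side is one neutral molecule, `COC(=O)O[C@@H:3]1[CH:4]=[N:6][S:1][C:7]1(C)C`, with a ring of five atoms: C3, C4, N6, S1 and C7. Two bonds are new: C4-C3 joins the hydrogen-bearing end of the nitrile sulfide to the oxygen-bearing alkene carbon, and S1-C7 joins sulfur to the carbon with the methyl groups. No atom leaves, and no bond is gone outright. C3-C7 drops to a single bond, and C4-N6, drawn triple on the left, is drawn double on the right. The product drawing fixes the configuration at C3. The geometries come from B3LYP-D3(BJ)/def2-SVP and stay the same at both levels; each reaction energy is taken between the separate, relaxed molecules of the two sides; the comparison is of electronic energies in the gas phase. This step's reaction energy is -34.0 kcal/mol at B3LYP/def2-SVP and -43.3 kcal/mol at B3LYP-D3(BJ)/def2-SVP, a shift of -9.3 kcal/mol. In this class, with 792 steps counted, the shift has its median at -10.1 kcal/mol; -11.9 kcal/mol to -8.1 kcal/mol holds eight of ten; this step, one of those counted, lies inside that span. For a further step of this class, take 10.1 kcal/mol off the value at B3LYP/def2-SVP, and the result estimates its reaction energy at B3LYP-D3(BJ)/def2-SVP, usually to within 2.0 kcal/mol (how far the span above reaches from its median); that margin is on the change of level alone. For this step the rule yields -34.0 kcal/mol less 10.1 kcal/mol, that is -44.1 kcal/mol; at B3LYP-D3(BJ)/def2-SVP the calculation gives -43.3 kcal/mol, 0.8 kcal/mol away, inside the margin.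

How often such an estimate holds was counted on some computed cases of the class; for further cases it may hold less often.

On the same geometries the more reliable ωB97M-V/def2-TZVP gives this step a reaction energy of -50.8 kcal/mol.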